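Here is the step to look at: `[Au+:6]<-1(<-[C:7](#[C:2]1C)c1ccc(cc1[NH2:1])[C@H]1Nc2c([C@@H](N3C(=[O:5])CCC3)C1)cccc2)<-[C:3]1N(C)C(C)=C(C)N1C>>[Au:6](<-[C:3]1N(C(=C(C)N1C)C)C)[C:7]1=[C:2](C)[NH2+:1]c2c1ccc(c2)[C@H]1Nc2c(cccc2)[C@@H](N2C(=[O:5])CCC2)C1`. In the drawing C2-N1 forms, and Au6-C2 breaks. What happens here is the closure of a five-membered ring by a neighbouring heteroatom on a gold-bound alkyne. An arrow marks a ligand atom that lends electrons to the metal, and neighbouring carbons with arrows are held side-on as one unit. In the starting complex Au6 holds a tetramethyl imidazolylidene carbene. Structures and energies were produced by a neural network potential named OrbMol v2. The other partner on Au6 is the alkyne C7-C2, with C7 on a benzene ring and C2 carrying a methyl group. N1 is an amine nitrogen on the neighbouring ring carbon, and H1 is one of its hydrogens. The complex is a singly charged cation, taken without a counterion. The earlier and later steps of the cycle were not computed. Keep an eye on H1 and on O5, the carbonyl oxygen of the lactam ring on the tetrahydroquinoline.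

The forecaster saw the structures, the type of step, the method and a remark on the start, but no number. It read the carbene C3 as a strong donor that tempered the electrophilic pull of the gold, set beside what a phosphite-bound centre offers, while the cationic complex still polarised the alkyne well. It pictured N1 attacking C2 on the side opposite the metal as the gold slipped toward C7 and ended as a sigma-bound vinyl gold, helped by the methyl on C2, which stabilised positive charge there at the price of some crowding. It rated the aniline nitrogen a modest nucleophile, its lone pair being conjugated with a ring made electron-poor by the metal-bound alkyne, and it judged the endo closure awkward, with bending needed at the alkyne and poor approach from the rigid ortho tether, which pointed to a moderate barrier. On the product side it set a new carbon-nitrogen sigma bond, a strong gold-carbon sigma bond and a new ring against an unrelieved ammonium centre, its nitrogen cut off from the ring's electrons, with no base at hand. It treated the distant lactam oxygen O5 as uninvolved directly, offering a little stabilisation at best, and took the step as roughly balanced and a little downhill. From that balance it placed the saddle point about midway along the path.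

OrbMol v2 aims to copy ωB97M-V/def2-TZVPD; a small network taught at this level on similar steps corrected the electronic energies. Zero-point energy is left out of the electronic energies. The zero is the first minimum, with gas-phase electronic energy. The step takes a climb of 8.6 kcal/mol to the saddle point. A single initial conformer underlies the barrier. The end lies 19.5 kcal/mol below the start. The profile also holds 28.1 kcal/mol for the reverse step. The forecast of 14.0 kcal/mol for the barrier turned out 5.4 kcal/mol too high. The forecast of -2.0 kcal/mol for the end minus the start came out 17.5 kcal/mol too high.

At the transition state C2-N1 is 2.37 Å, after the step 1.50 Å. The guess of 2.02 Å for C2-N1 at the saddle was 0.35 Å too short. Au6-C2 runs from 2.24 Å through 2.64 Å at the transition state to 3.05 Å. The guess of 2.62 Å for Au6-C2 in the transition state ended up 0.02 Å too short. Before the step Au6-C7 is 2.22 Å, at the transition state 2.09 Å, after the step 2.05 Å. C7-C2 runs from 1.23 Å through 1.26 Å at the transition state to 1.34 Å. The angle Au6-C7-C2 is 75° before the step, 101° at the transition state and 128° after the step. At the transition state the angle C3-Au6-C7 is 176°, after the step 179°. The new ring holds N1, C2, C7 and two benzene carbons, and N1 now carries the positive charge along with H1. H1···O5 is 2.9 Å before the step, 2.2 Å at the saddle and 1.8 Å after the step. That contact closes to a hydrogen bond, so the guess that O5 would stay uninvolved did not hold.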